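The drawn reaction is `[CH2:4]([NH:7]Cc1cscc1)COc1c2c([nH]cc2Cl)c(cc1)Cl.O=C1[N:8](C(=O)c2c1cccc2)[O:5]>>C([CH:4][NH:7]Cc1ccsc1)Oc1c2c(Cl)c[nH]c2c(Cl)cc1.c1c2c(C([N:8](C2=O)[OH:5])=O)ccc1`. On the left stands the substrate. An indole ring with two chlorine atoms, one on each of its rings, carries an oxygen. From that oxygen a chain of two carbons runs to N7, and C4 is the carbon bonded to N7. A further methylene links N7 to a thiophene ring. Its partner is the phthalimide oxyl: N8 sits in a five-membered ring between two carbonyl groups, and it bears O5, drawn as an oxygen with an unpaired electron. On the right, C4 has one hydrogen fewer and O5 carries the former H4. C4-H4 breaks and H4-O5 forms.

As drawn, the step is a hydrogen atom transfer to the phthalimide N-oxyl radical.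

The forecaster saw the drawings, the bonds that change, the method and what was asked, and no number. The forecaster reasoned that the lone pair on N7 would be the main help. It reasoned that this pair would overlap with the half-filled orbital growing on C4 and would weaken C4-H4. The forecaster thought that the same pair would also push electron density toward the oxyl radical. The forecaster expected the carbon next to C4 to take back a little of that advantage. The forecaster judged that the chloroindole and thiophene rings would matter little. The forecaster reasoned that the bond broken at C4 and the bond formed at O5 would be of similar strength. It concluded that the hydrogen should sit near the middle, with C4-H4 a little longer than H4-O5. The forecaster expected the loss of zero-point energy in the stretching mode to lower the barrier. It expected a tighter transition state and lost contacts between the partners to raise the barrier slightly.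

Counting starts at the partners' complex, in gas-phase free energy (low modes after Grimme, at 298 K and 1 atm). Both geometries and energies were computed with OrbMol v2, which is a neural network potential. The potential stands in for ωB97M-V with def2-TZVPD. Every electronic energy includes a correction from a small network taught on similar steps at the potential's target DFT level.

The overall step carries an energy change of 3.6 kcal/mol from the first minimum to the last, the products lying together as one complex. For the hydrogen transfer itself, the calculation gives a barrier of 12.7 kcal/mol. The blind guess of 10.5 kcal/mol for the barrier lay 2.2 kcal/mol too low. One conformer and arrangement of the partners was followed, and a lower one is not ruled out.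

Now the geometry, beginning with the amine side of the substrate, which shows C4-N7 measuring 1.45 Å in the path's first minimum, C4-N7 measuring 1.39 Å in the transition structure and C4-N7 measuring 1.37 Å at the product end of the path. The imide side has an N8-O5 length of 1.25 Å in the path's first minimum, N8-O5 measuring 1.32 Å in the transition structure and N8-O5 measuring 1.36 Å at the product end.

The two bonds that a chemist would draw arrows on come next. The breaking bond has a C4-H4 distance of 1.10 Å at the start of the path and C4-H4 measuring 1.25 Å at the transition state. The guess of 1.29 Å for C4-H4 proved 0.04 Å too long. The forming bond has H4-O5 at 0.99 Å at the path's product end and H4-O5 measuring 1.34 Å in the transition state. The guess of 1.25 Å for H4-O5 ended up 0.09 Å too short. The saddle point lies below the separated partners. Thermal terms were taken from the uncorrected potential.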